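Begin at the reactant end of the path, before any bond has started to change, and look at what is drawn: `C[C:1](=O)[O:4]/[C:7](C)=[C:8](/F)[C:3](C(F)(F)F)=[O:2]>>C[C:1](=O)[O:2]/[C:3](C(F)(F)F)=[C:8](/F)[C:7](C)=[O:4]`. The step drawn here, read from left to right, is a 1,5-shift of an acyl group between the two oxygens of an enol ester of a 1,3-dicarbonyl compound.

What do you have in front of you at this end? Start on the left of the reactant, with the acetyl group. Its carbon, C1, carries a methyl group and an unlabelled carbonyl oxygen, and it is bonded to O4. O4 is joined to C7, and C7 carries a second methyl group and a double bond to C8. C8 bears a fluorine atom and is joined to C3. C3 carries a trifluoromethyl group and a double bond to O2. You can now trace a chain of five atoms: O4, C7, C8, C3, O2. The acetyl group stands on one end of that chain, and the other end is a bare carbonyl oxygen.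

Where does the acetyl group go? It goes to that other end. O2-C1 forms and O4-C1 breaks, so one bond forms and one breaks, both at C1. What happens along the chain? Four bonds there change their order. C3-C8 rises to a double bond, and C7-O4 rises to a double bond. O2-C3 drops to a single bond, and C8-C7 drops to a single bond.

Now read the product from the same atoms. C1 is bonded to O2, with its methyl group and its unlabelled oxygen unchanged. O2 is joined to C3, which carries the trifluoromethyl group and a double bond to C8. C8 still bears the fluorine atom. C7 carries its methyl group and a double bond to O4, which makes it a ketone carbon.

What differs between the two ends, then? The skeleton is the same, and the two carbons at the ends of the chain have swapped roles. In the reactant the ester oxygen stands on the carbon with the methyl group, and the ketone carbon bears the trifluoromethyl group. In the product the ester oxygen stands on the carbon with the trifluoromethyl group, and the ketone carbon bears the methyl group.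

Counted from the minimum at the reactant end of the path, the energies are electronic, at B3LYP-D3(BJ)/def2-SVP in the gas phase; how far a bond has come is measured by the share made of its change in Wiberg bond order from end to end of the path. This step's barrier is 15.7 kcal/mol and its reaction energy +0.2 kcal/mol. At the saddle point O2-C1 measures 1.81 Å (bond order 0.41) and O4-C1 measures 1.81 Å (bond order 0.41). There the two forming and breaking bonds have come 50% of their way on the mean; in its class, 73 steps computed alike, the median is 50% and eight of ten lie between 49% and 51%: this step lies at that median. Halved at the median of their reaction energies, +0.3 kcal/mol, these steps show a median of 50% at the saddle points of the half with the lower reaction energies and of 51% in the other half: in this class the two halves do not part clearly; this step is of the half with the lower reaction energies. From class to class: of the 87 classes computed alike, the third whose median reaction energies are the most downhill (-107.9 kcal/mol to -31.5 kcal/mol) has its classes' saddle points at a median of 27%, the middle third 39%, the third at the uphill end (-9.5 kcal/mol to +39.7 kcal/mol) 51%; this step's class, at +0.3 kcal/mol, is of the last third; for related steps textbooks know this direction, the more downhill the earlier the saddle point, as the Hammond postulate.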